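The question: on one set of structures, how far does the barrier of the step `N#C[C:2]1=[CH:4]CC[CH:9]=[CH:3]1.COC(=O)[C:1]#[C:5]C>>COC(=O)[C:1]1=[C:5](C)[C@H:4]2CC[C@@H:9]1[CH:3]=[C:2]2C#N` differ from level to level?

C4-C5 and C9-C1 are the two bonds that have to be made, and no bond has to be broken outright. C4-C2 and C3-C9 each drop to a single bond, and C2-C3 rises to a double bond. C1-C5, a triple bond in `C[C:5]#[C:1]C(=O)OC`, is a double bond in `COC(=O)[C:1]1=[C:5](C)[C@H:4]2CC[C@@H:9]1[CH:3]=[C:2]2C#N`. The cyano group stands on C2, the ester group on C1 and the methyl group on C5. In `N#C[C:2]1=[CH:4]CC[CH:9]=[CH:3]1`, C4 and C9 belong to a six-membered ring, linked through two methylene groups on one side and through C2 and C3 on the other. In the product, C5 and C1 form a further bridge between them.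

The calculation located the saddle point and the minima on both sides at B3LYP-D3(BJ)/def2-SVP in gas phase, and at the saddle point the reacting atoms form a ring of six atoms. As drawn, from left to right, this step is a Diels-Alder reaction with an alkyne as the dienophile. Turning an acyl group about its bond to the alkyne carbon can give more than one saddle point, and only one of them is given here, so its barrier is not shown to be the lowest; in a check of twelve reactions of ester and ketone alkynes (b3lyp-d3bj with def2-svp, three starts each, one group turned) two or three were found, the next about as high as the lowest on ten.

How high is the barrier at the level of these geometries? What reaction energy stands beside it? What do the two other levels give on the same structures, and what shift does each carry against the geometry's own level?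

For the answer, unless something else is named, an energy here is an electronic energy at B3LYP-D3(BJ)/def2-SVP in the gas phase and a barrier is counted from the separated molecules. The optimised saddle point carries a 13.0 kcal/mol barrier at B3LYP-D3(BJ)/def2-SVP in the gas phase, in electronic energy, above the separated molecules. Between the two sides of the step lies a reaction energy of -57.6 kcal/mol at B3LYP-D3(BJ)/def2-SVP in the gas phase, in electronic energy, between the separate, relaxed molecules of the two sides.

Single points on the same structures come next, one functional after another. With a second functional and the same basis set, the step has an 11.7 kcal/mol barrier at PBE0-D3(BJ)/def2-SVP//B3LYP-D3(BJ)/def2-SVP in the gas phase, in electronic energy, above the separated molecules. Its companion for the two sides of the step is a reaction energy of -67.6 kcal/mol at PBE0-D3(BJ)/def2-SVP//B3LYP-D3(BJ)/def2-SVP in the gas phase, in electronic energy, between the separate, relaxed molecules of the two sides. With B3LYP-D3(BJ)/def2-SVP as the reference, PBE0-D3(BJ)/def2-SVP//B3LYP-D3(BJ)/def2-SVP gives a barrier, counted from the separated molecules, that is 1.3 kcal/mol lower, in electronic energy in the gas phase.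

The remaining level changes functional and basis set at once. Here the saddle point carries a 21.5 kcal/mol barrier at ωB97X-D/def2-TZVP//B3LYP-D3(BJ)/def2-SVP in the gas phase, in electronic energy, above the separated molecules. For the two sides of the step, the calculation returns a reaction energy of -54.2 kcal/mol at ωB97X-D/def2-TZVP//B3LYP-D3(BJ)/def2-SVP in the gas phase, in electronic energy, between the separate, relaxed molecules of the two sides. With B3LYP-D3(BJ)/def2-SVP as the reference, ωB97X-D/def2-TZVP//B3LYP-D3(BJ)/def2-SVP gives a barrier, counted from the separated molecules, that is 8.5 kcal/mol higher, in electronic energy in the gas phase.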